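The bonds to be made and broken can be read from the step as drawn: `N#CC[C:6](CC#N)=[S+:4][O-:9].CC[C:5]#[C:7]C>>CC[C:5]1=[C:7](C)[C:6](CC#N)(CC#N)[S:4][O:9]1`. As drawn, from left to right, this step is a 1,3-dipolar cycloaddition of a sulfine (a thiocarbonyl oxide) to an alkyne. Two bonds form, C6-C7 and O9-C5, and each joins an atom of one reactant to an atom of the other. C6-S4 drops to a single bond. C7-C5 is a triple bond on the left side and a double bond on the right side. The left side holds two molecules. In the sulfine `N#CC[C:6](CC#N)=[S+:4][O-:9]`, C6 is doubly bonded to S4, and S4 carries O9; as drawn, S4 bears a positive formal charge and O9 a negative one. C6 also bears two identical cyanomethyl groups. The alkyne `C[C:7]#[C:5]CC` is an open chain of five carbons, in which C5 carries an ethyl group and C7 a methyl group. The right side holds one molecule, `CC[C:5]1=[C:7](C)[C:6](CC#N)(CC#N)[S:4][O:9]1`, which contains a ring of five atoms: C5, C7, C6, S4 and O9. This product bears no formal charge. Its C6 has four single bonds, to S4, to C7 and to the two cyanomethyl groups. One set of geometries, optimised at B3LYP-D3(BJ)/def2-SVP, serves both levels; each reaction energy is taken between the separate, relaxed molecules of the two sides; the comparison is of electronic energies in the gas phase. At B3LYP/def2-SVP this step's reaction energy is -52.9 kcal/mol; at B3LYP-D3(BJ)/def2-SVP it is -63.6 kcal/mol: a shift of -10.7 kcal/mol. Among the 679 steps counted for this class, the shift has a median of -8.7 kcal/mol, eight of ten from -10.6 kcal/mol to -6.5 kcal/mol; among those counted, this step lies under that span. On a further step of the class, its reaction energy at B3LYP/def2-SVP less 8.7 kcal/mol stands for the one at B3LYP-D3(BJ)/def2-SVP, allowing 2.2 kcal/mol (how far the span above reaches from its median); the margin is on the shift between the two levels alone, not on how accurate either level is. On this step: -52.9 kcal/mol less 8.7 kcal/mol gives -61.6 kcal/mol; the value computed at B3LYP-D3(BJ)/def2-SVP is -63.6 kcal/mol, a gap of 2.0 kcal/mol, inside the margin; a step beyond the span's end nearer the median can still lie inside the margin, which is the span's longer side. Oxidised sulfur needs a larger basis than def2-SVP. B3LYP-D3(BJ)/def2-SVP puts this step's reaction energy too low: on the same geometries ωB97M-V/def2-TZVP gives -53.4 kcal/mol.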